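Read the step as drawn, and look at which groups sit on or next to its reacting atoms: `[H]/[N:9]=[C:8](\C)N.C[CH:4](C)[CH2:1]N>>C[C:4](C)=[CH:1]N.C[CH:8](N)[NH2:9]`. In this step, as in every member of its class, a carbon-hydrogen bond forms, a hydrogen-nitrogen bond forms, two carbon-hydrogen bonds break, a carbon-carbon single bond becomes a double bond and a carbon-nitrogen double bond becomes a single bond; the members are steps that start from two molecules, all from a public data set and recomputed here. For the class it counts which bonds change and which of them share an atom, nothing else in the molecules; no member has more than 9 non-hydrogen atoms.

What do you have on the left? One partner is acetamidine: C8 carries a methyl group and an amino group, and its double bond runs to N9, which bears a single hydrogen. The other partner is isobutylamine. Its C1 is a methylene carbon that bears an amino group, with H1 as one of its two hydrogens. Next to it stands C4, which carries two methyl groups and H4. Which bonds change? H1-C1 breaks and C8-H1 forms. H4-C4 breaks and N9-H4 forms. C4-C1 rises to a double bond, and C8-N9 drops to a single bond. Where does that put the reacting atoms at the saddle point? They form a ring of six atoms: C1, H1, C8, N9, H4 and C4. And what is new on the right? One product is an enamine with its double bond between C4 and C1. The other is a geminal diamine, in which C8 now bears the former H1 and N9 is an amino nitrogen holding the former H4.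

Geometries from B3LYP-D3(BJ)/def2-SVP; on them electronic energies in the gas phase, barriers from the separated molecules. From B3LYP-D3(BJ)/def2-SVP to ωB97M-V/def2-TZVP this step's barrier goes from 47.9 kcal/mol to 60.4 kcal/mol: by +12.5 kcal/mol. Of its class 54 steps are computed alike: for them that move has a median of +9.5 kcal/mol, and eight of ten lie between +8.4 kcal/mol and +11.5 kcal/mol: this step lies over the upper end of that span. For a next step of this class computed alike, add the class's median to its barrier at B3LYP-D3(BJ)/def2-SVP and allow 2.0 kcal/mol either way for the barrier at ωB97M-V/def2-TZVP: of the steps counted, eight of ten or more bear that out. With nothing added this step's barriers at B3LYP-D3(BJ)/def2-SVP and at ωB97M-V/def2-TZVP lie 12.5 kcal/mol apart; with the median added the sum reads 57.4 kcal/mol and misses by 3.0 kcal/mol: outside the allowance. This step is one of the 54 steps counted.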